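The bonds to be made and broken stand in the labels of `CCC[C:5]#[N+:3][S-:9].C/[CH:7]=[CH:4]\C=O>>CCC[C:5]1=[N:3][S:9][C@@H:4](C=O)[C@H:7]1C`. Two bonds form, C5-C7 and S9-C4, and none breaks outright. C5-N3 drops from the triple bond drawn on the left to a double bond, and C7-C4 drops to a single bond. One partner, `CCC[C:5]#[N+:3][S-:9]`, is a nitrile sulfide: a three-atom unit of C5, N3 and S9 with a propyl group on C5, a formal positive charge on N3 and a formal negative charge on S9. The other partner, `C/[CH:7]=[CH:4]\C=O`, is an unsaturated aldehyde whose double bond C7-C4 carries a methyl group on C7 and a formyl group on C4, the two drawn cis. The ends of the three-atom unit, C5 and S9, are the atoms that take on new partners, and N3 between them receives no new bond. Each end meets one carbon of the double bond: C5 goes to the methyl-bearing C7, and S9 goes to the formyl-bearing C4. The formyl group stands on C4 on both sides of the arrow, with its carbon-oxygen double bond unchanged. The product `CCC[C:5]1=[N:3][S:9][C@@H:4](C=O)[C@H:7]1C` holds a five-membered ring of C5, N3, S9, C4 and C7. The propyl group stays on C5 and the methyl group on C7, and the formyl carbon lies outside the ring. The bond between nitrogen and sulfur is drawn single on both sides, and the product is drawn with neither formal charge. C4 and C7 are stereocentres in the product. This cycloaddition is one step with one transition state, in which the carbonyl of the formyl group lies s-cis to the reacting double bond C7-C4. Each number in a solvent rests on single points at the gas-phase geometries, in electronic energy at B3LYP-D3(BJ)/def2-SVP, and is set against the gas phase; the barrier is counted from the complex of the two partners; up to 0.5 kcal/mol counts as about the same. The saddle point of this step is the one at which C5-C7 and S9-C4 form. For this cycloaddition the calculation finds a barrier of 11.8 kcal/mol in the gas phase. The conductor-like model lowers the barrier by 0.7 kcal/mol in acetonitrile and lowers it by 0.4 kcal/mol in toluene: the second counts as about the same as in the gas phase. SMD lowers the barrier by 0.6 kcal/mol in acetonitrile and leaves it unchanged to the tenth of a kcal/mol in toluene: the second counts as about the same as in the gas phase. Which of the two continuum models is used, the conductor-like one or SMD, moves the barrier by no more than 0.5 kcal/mol for either solvent. The charges are IAO charges. The labelled atoms are, as drawn, C5, N3 and S9 of the three-atom unit and C7 and C4 of the double bond; at them C5-C7 and S9-C4 form, C5-N3 drops to a double bond and C7-C4 drops to a single bond. Signs aside, the labelled atoms bear about as much charge at the transition state as at the reactant end of the path. In every 100 steps computed alike whose labelled atoms bear about as much charge, signs aside, at the transition state, acetonitrile in the conductor-like model lowers the barrier in 51, raises it in 16 and leaves it about the same in 33: this step belongs to the 51 with the lower barrier; in SMD acetonitrile lowers this step's barrier.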